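Question: for the step `[H]/[N:3]=[C:4](\N)[C:1]1(C)N[CH:6]1[CH2:5]N>>C[C:1](N/[CH:6]=[CH:5]/N)=[C:4](N)[NH2:3]`, follow the changing bonds along the computed path and state where the transition state lies, how the bond changes stand relative to one another there, and how high the barrier is.

The reacting atoms form a ring of six: N3, C4, C1, C6, C5 and H5. In the reactant `[H]/[N:3]=[C:4](\N)[C:1]1(C)N[CH:6]1[CH2:5]N` the imine nitrogen N3 is doubly bonded to C4, and C4 is attached to C1. C1 belongs to a three-membered ring made of one nitrogen and two carbons, the other carbon being C6. C6 carries the aminomethyl carbon C5, and H5 is one of the hydrogens on C5. In the product `C[C:1](N/[CH:6]=[CH:5]/N)=[C:4](N)[NH2:3]` the small ring is gone and the chain is open. Going round the six atoms, the changes can be read off the drawn structures. N3-H5 forms. C5-H5 breaks. C1-C6 breaks, and this opens the three-membered ring while its nitrogen stays attached to both carbons. C6-C5 rises to a double bond, C4-C1 rises to a double bond, and C4-N3 drops to a single bond.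

Three things are open. Does the path run through one stage or through several? Where on it does the transition state lie? Which of the hydrogen transfer and the ring opening has come further at that point?

Two conventions are needed for what comes next: the bond orders are of Wiberg's kind, in the IAO basis and the charges are IAO charges. For the energies, what follows is electronic energy at B3LYP-D3(BJ)/def2-SVP in the gas phase wherever nothing else is named, with each barrier counted from the minimum at the reactant end of the path.

On the shape of the profile the calculation finds that the path has a single stage.

The place to look at in the molecule is H5 between its two partners, with the ring bond C1-C6 beside it. Near the top of the profile, 51% into the stretch of the path in which the bonds change, the electronic energy at B3LYP-D3(BJ)/def2-SVP in the gas phase stands at 39.8 kcal/mol above the minimum at the reactant end of the path; N3-H5 is 1.38 Å long (bond order 0.38), C5-H5 is 1.31 Å long (0.51), C1-C6 is 1.95 Å long (0.45).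

As for the saddle point itself, the transition state comes at 53% of the stretch of the path in which the bonds change, and judged by how far the bond changes have come, the transition state is central. For the transfer of the hydrogen, C5-H5 and N3-H5 are about equally far along at the transition state. For the ring bond against the bond that gives up the hydrogen, C1-C6 and C5-H5 are about equally far along at the transition state.

The height of the saddle point comes out as a barrier of 40.1 kcal/mol in electronic energy above the minimum at the reactant end of the path at B3LYP-D3(BJ)/def2-SVP in the gas phase. A single-point energy on the same geometries yields a barrier of 46.0 kcal/mol in electronic energy above the minimum at the reactant end of the path at ωB97M-V/def2-TZVP//B3LYP-D3(BJ)/def2-SVP in the gas phase.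

What remains is the product end, where the points of interest are H5 at N3 and the distance between the two former ring carbons: 100% into the stretch of the path in which the bonds change, the electronic energy at B3LYP-D3(BJ)/def2-SVP in the gas phase stands at 17.7 kcal/mol above the minimum at the reactant end of the path; N3-H5 is 1.02 Å long (bond order 0.85), C5-H5 is 1.96 Å long (0.05), C1-C6 is 2.20 Å long (0.06).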